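`c1(n[n:7][n:3]([c:9]1[CH2:6]Cl)-[c:5]1[c:1]([Cl:4])cc(c[c:2]1[Cl:8])C(F)(F)F)CCC`

A: Start at the propyl chain on the triazole, the five-membered ring, and walk round through N7 to N3. There N3-C5 joins a benzene ring that carries a trifluoromethyl group across from C5.

B: What kind of motion turns about that bond?

A: The step is a biaryl-type turn through the plane.

B: Who supplies the numbers?

A: The origin of the geometries and energies is OrbMol v2, a neural network potential.

B: What stands beside the axis?

A: Of the four atoms beside the axis, C9 bears a methylene carbon, N7 is bare, C1 bears a chlorine and C2 bears a chlorine.

B: The forecaster, with only the drawing, reasoned that the chlorines on C1 and C2 left the rings no room to share a plane, and took the start to be close to perpendicular, tilted a little by the unsymmetrical chloromethyl group on C9. That shape, the forecaster judged, gave away only a weak conjugation, which the electron-poor aryl ring hardly offered anyway. In the flat form the forecaster saw the worst contact between the chlorine on C2 and the chloromethyl carbon on C9, severe but eased by the outward splay of bonds on a five-membered ring. The other side looked milder, as the chlorine on C1 faced only the lone pair of N7, with some electrostatic repulsion and no atom to collide with. Relaxation was counted on to help, through a stretch of N3-C5, bent exocyclic angles with the aryl ring sliding toward N7, and slight puckering. The gain in conjugation offset almost nothing, and the forecaster settled on a barrier like that of a biaryl with a five-membered ring and crowded flanks.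

A: What did the calculation find for the rings?

B: The twist of one ring against the other goes from about 80° in the first minimum to 5° in the transition structure and to about 80° in the second minimum. The guess of 85° for the twist at the start was about 5° too wide.

A: And the passage itself?

B: Going through the plane brings C9 past C2 and N7 past C1. Where C9 passes C2, the nearest approach is H6···Cl8 at 2.38 Å. At the saddle point, where N7 meets C1, N7···Cl4 is down to 2.70 Å.

A: How does the frame respond?

B: N3-C5 stands at 1.44 Å at the saddle point, against 1.41 Å in the first minimum and 1.41 Å in the second minimum. The angle N3-C5-C1 reads 121° at the saddle, against 120° in the first minimum and 120° in the second minimum. The torsion angle C9-N3-C5-C1 measures -176° at the transition state.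

A: And the energy?

B: Gas-phase electronic energy is meant, counted from the starting minimum. The turn costs a barrier of 30.6 kcal/mol. A single initial conformer lies behind the barrier. On the barrier the forecaster named 22.0 kcal/mol, which is 8.6 kcal/mol too low.

A: What was that source trained on?

B: The potential was trained to match ωB97M-V with def2-TZVPD.

A: How do the two ends compare?

B: The end minus the start comes to 0.0 kcal/mol, and the two count as level.

A: And the other sense of turning?

B: A turn in the opposite sense is equivalent in the drawing, as one ring is symmetric about the axis, and was not computed.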